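How high is the barrier for this step, and how far does that number differ from level to level?

Start with what the structures show. In `COC(=O)[C:8]#[N+:2][N-:5]C` the ester group sits on C8, and the chain runs from C8 through N2 to N5. N2 holds the formal positive charge, while N5 holds the formal negative charge and bears a methyl group. In `Br[C:9]#[CH:1]` the bromine sits on C9 and the hydrogen on C1. The product `COC(=O)[c:8]1[n:2][n:5](C)[c:9](Br)[cH:1]1` tells us what has to change: C8-C1 forms and N5-C9 forms, so two new bonds close a five-membered ring of C8, N2, N5, C9 and C1. C8-N2 and C1-C9, both drawn as triple bonds on the left, are bonds of that ring on the right.

The step drawn here, read from left to right, is a 1,3-dipolar cycloaddition of a nitrile imine to an alkyne.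

At the saddle point the reacting atoms form a ring of five atoms. That saddle point and the minima on both sides were optimised at B3LYP-D3(BJ)/def2-SVP, and the other levels are single points on those optimised structures. So how high does each level place the saddle point, and what does each give for the whole step?

Unless something else is named, an energy here is an electronic energy at B3LYP-D3(BJ)/def2-SVP in the gas phase, and a barrier is counted from the separated molecules. The calculation gives a barrier of 3.7 kcal/mol in electronic energy above the separated molecules at B3LYP-D3(BJ)/def2-SVP in the gas phase. Across the whole step, from the two reactants to the ring, it arrives at a reaction energy of -118.2 kcal/mol in electronic energy between the separate, relaxed molecules of the two sides at B3LYP-D3(BJ)/def2-SVP in the gas phase.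

Now hold the structures still and turn to B3LYP/6-31G(d). This single point places the saddle point at a barrier of 9.0 kcal/mol in electronic energy above the separated molecules at B3LYP/6-31G(d)//B3LYP-D3(BJ)/def2-SVP in the gas phase. For the whole step it yields a reaction energy of -112.9 kcal/mol in electronic energy between the separate, relaxed molecules of the two sides at B3LYP/6-31G(d)//B3LYP-D3(BJ)/def2-SVP in the gas phase. Set against B3LYP-D3(BJ)/def2-SVP, B3LYP/6-31G(d)//B3LYP-D3(BJ)/def2-SVP raises the barrier, counted from the separated molecules, by 5.3 kcal/mol, both in electronic energy in the gas phase.

One single point remains, again on the very same optimised structures. Here the saddle point stands at a barrier of 6.3 kcal/mol in electronic energy above the separated molecules at PBE0-D3(BJ)/def2-TZVP//B3LYP-D3(BJ)/def2-SVP in the gas phase. The whole step comes out at a reaction energy of -121.9 kcal/mol in electronic energy between the separate, relaxed molecules of the two sides at PBE0-D3(BJ)/def2-TZVP//B3LYP-D3(BJ)/def2-SVP in the gas phase. Set against B3LYP-D3(BJ)/def2-SVP, PBE0-D3(BJ)/def2-TZVP//B3LYP-D3(BJ)/def2-SVP raises the barrier, counted from the separated molecules, by 2.6 kcal/mol, both in electronic energy in the gas phase.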